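`Clc1ccc(/[CH:8]=[S+:9]/[O-:2])cc1.FC(F)(F)[C:3]#[CH:5]>>FC(F)(F)[C:3]1=[CH:5][C@H:8](c2ccc(Cl)cc2)[S:9][O:2]1`

`Clc1ccc(/[CH:8]=[S+:9]/[O-:2])cc1.Br[C:3]#[CH:5]>>Clc1ccc([C@H:8]2[S:9][O:2][C:3](Br)=[CH:5]2)cc1`

The pair shown is made of two reactions of a single class: from left to right as drawn, a 1,3-dipolar cycloaddition of a sulfine (a thiocarbonyl oxide) to an alkyne each time.

Same in the trifluoromethyl member and the bromo member: the sulfine on the left-hand side, with a para-chlorophenyl group and a hydrogen on C8, a double bond from C8 to S9, and O2 attached to S9. As drawn, S9 carries the positive formal charge and O2 the negative one. Next to it on the left-hand side stands a terminal alkyne, with a triple bond joining C3 and C5, a hydrogen on C5 and the varied group on C3.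

The right-hand side of each reaction is a single neutral molecule with a ring of five atoms, running C3, C5, C8, S9, O2 and back to C3. Two bonds are new there: C8-C5 and O2-C3. No pair of bonded atoms on the left-hand side loses its connection. C8-S9 drops to a single bond, C5-C3 drops to a double bond, and the formal charges on S9 and O2 are gone.

The one changed group is a trifluoromethyl group in the trifluoromethyl member and a bromine atom in the bromo member. On the left-hand side it sits on the alkyne carbon C3, directly on an atom whose bonds change. On the right-hand side it sits on that same C3, now a ring atom bonded to O2 and double-bonded to C5.

A difference of 1.0 kcal/mol or less is too close to call; above that, the lower reaction energy is the more negative or less positive one; the four numbers rest on the structures optimised at B3LYP-D3(BJ)/def2-SVP; only the level changes; the reaction energies stay electronic and in the gas phase; a reaction energy is, for both members, the difference between the separate, relaxed molecules of the two sides, left-hand side subtracted from right-hand side.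

At B3LYP-D3(BJ)/def2-SVP, -65.6 kcal/mol is computed as the reaction energy of the trifluoromethyl member, -65.7 kcal/mol as that of the bromo member; neither is named as the lower, since 0.1 kcal/mol is too close to call.

The trifluoromethyl member's reaction energy at B3LYP-D3(BJ)/def2-TZVP amounts to -47.5 kcal/mol, the bromo member's to -49.0 kcal/mol; the two differ by 1.5 kcal/mol, with the bromo member the lower.

On paper, the bromo member's reaction forwards and the trifluoromethyl member's backwards add up to an exchange, whose energy is the bromo member's reaction energy less the trifluoromethyl member's.

The step from B3LYP-D3(BJ)/def2-SVP to B3LYP-D3(BJ)/def2-TZVP changes the reaction energy of the trifluoromethyl member by +18.1 kcal/mol and that of the bromo member by +16.7 kcal/mol; that takes the difference from -0.1 kcal/mol to -1.5 kcal/mol: a change of 1.4 kcal/mol.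

The count for this class covers 566 pairs built from 461 reactions: the median shift of a reaction energy is 18.9 kcal/mol in size, the median change of a difference 0.6 kcal/mol; eight in ten differences change by 1.3 kcal/mol or less; ranking is possible at B3LYP-D3(BJ)/def2-SVP for 435 pairs: at B3LYP-D3(BJ)/def2-TZVP the ranking comes out the same in 389, opposite in none, too close to call in 46; this pair was itself counted.

Given a further pair from this class, the difference at B3LYP-D3(BJ)/def2-SVP is kept as the estimate at B3LYP-D3(BJ)/def2-TZVP, with 1.3 kcal/mol either way covering eight cases out of ten; the ranking is kept in 389 of 435 ranked pairs; the 0.6 kcal/mol of a difference compares with 18.9 kcal/mol for a reaction energy on its own: at least double; whether either level is right in itself, these counts do not say.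

This pair: a change of 1.4 kcal/mol in the difference, outside the 1.3 kcal/mol that covers eight pairs in ten; and a ranking is possible at B3LYP-D3(BJ)/def2-TZVP (the bromo member lower) but not at B3LYP-D3(BJ)/def2-SVP.

How often such an estimate holds was counted on some computed cases of the class; for further cases it may hold less often.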